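In `C[CH:6]([NH:4][CH:7](O)[CH3:8])[CH3:5]`, C7 bears a hydroxyl group and the methyl carbon C8, and N4 links it to C6, which bears C5 and a second, unlabelled methyl group. The hydrogen H8 sits on C8, and C5 stands on the other side of N4. The reaction as drawn is `C[CH:6]([NH:4][CH:7](O)[CH3:8])[CH3:5]>>O[CH:7]=[CH2:8].[H]/[N:4]=[CH:6]\C.[CH4:5]`. One molecule gives three fragments: an enol, an imine and methane. C5-H8 forms, whereas C8-H8, C7-N4 and C6-C5 break. C7-C8 rises to a double bond in the enol, and C6-N4 rises to a double bond in the imine. The hydroxyl group stays on C7. The reacting atoms H8, C8, C7, N4, C6 and C5 form a ring of six atoms at the transition state.

The forecaster reasoned that the step would be costly because the hydrogen sits on an unactivated methyl group and a saturated carbon must be expelled. The forecaster argued that three fragments from one molecule would lie above the reactant and that the transition state should therefore be late. The forecaster reasoned that C5 would capture the hydrogen only once it was nearly detached, so C8-H8 should change before C5-H8. The forecaster expected that uneven motion to give a path in two stages.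

In what follows, the level is B3LYP-D3(BJ)/def2-SVP in the gas phase and the energies are given in electronic energy, unless something else is named; a barrier is counted from the minimum at the reactant end of the path. Throughout, the bond orders are of Wiberg's kind, in the IAO basis and the charges are IAO charges.

The atoms to watch are C5, C6 and H8. In the calculation, 2% into the stretch of the path in which the bonds change, the electronic energy at B3LYP-D3(BJ)/def2-SVP in the gas phase stands at 35.7 kcal/mol above the minimum at the reactant end of the path; C5-H8 is 2.10 Å long (bond order 0.01), C8-H8 is 1.08 Å long (0.94), C7-N4 is 1.47 Å long (0.96), C6-C5 is 2.02 Å long (0.83).

Where does the transition state lie? The transition state comes at 46% of the stretch of the path in which the bonds change. The blind forecast that the transition state would be late does not hold: judged by how far the bond changes have come, the transition state is central.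

For the climb, the calculation arrives at a barrier in electronic energy above the minimum at the reactant end of the path at B3LYP-D3(BJ)/def2-SVP in the gas phase that comes to 86.2 kcal/mol. Next to it stands a barrier in electronic energy above the minimum at the reactant end of the path at ωB97M-V/def2-TZVP//B3LYP-D3(BJ)/def2-SVP in the gas phase that comes to 93.5 kcal/mol. The blind forecast of 66.0 kcal/mol for the barrier in electronic energy above the minimum at the reactant end of the path at B3LYP-D3(BJ)/def2-SVP in the gas phase lies 20.2 kcal/mol under the calculated value.

Do C8-H8 and C5-H8 change together or one after the other? The blind forecast that C8-H8 would change before C5-H8 along the path does not hold: along the path C8-H8 and C5-H8 change together. C5-H8 is half changed at 45% of the stretch of the path in which the bonds change, and C8-H8 is half changed at 45% of that stretch.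

The bond to set beside these is C7-N4. Along the path C7-N4 lags behind C8-H8, and along the path C6-C5 changes before C7-N4. Now the shape of the path as a whole. The blind forecast that the path would run in two stages does not hold: the path has a single stage.

C7 and N4 are the atoms to read next. In the computed path, 100% into the stretch of the path in which the bonds change, the electronic energy at B3LYP-D3(BJ)/def2-SVP in the gas phase stands at 52.0 kcal/mol above the minimum at the reactant end of the path; C5-H8 is 1.10 Å long (bond order 0.95), C8-H8 is 2.26 Å long (0.02), C7-N4 is 2.10 Å long (0.16), C6-C5 is 2.97 Å long (0.00).

At 100% of that stretch the path is not yet at its end: the energy there lies 25.6 kcal/mol above the minimum at the product end of the path. The calculation gives a reaction energy of 26.4 kcal/mol in electronic energy between the minima at the two ends of the path at B3LYP-D3(BJ)/def2-SVP in the gas phase.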